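Same two starting molecules, two possible products. The diene `CO[C:6]([CH:8]=[CH2:1])=[CH2:7]` carries its methoxy group on C6, an inner carbon bonded to the end carbon C7. The other inner carbon, C8, is bonded to the end carbon C1. The partner `C1CC[C:5](=[S:9])C1` is a thioketone built on a five-membered carbon ring. Its carbon-sulfur double bond, C5-S9, is the part that reacts. The two ends of the diene, C1 and C7, have to meet the two ends of that double bond, C5 and S9, and there are two ways to pair them.

One pairing is drawn as `CO[C:6]([CH:8]=[CH2:1])=[CH2:7].C1CC[C:5](=[S:9])C1>>CO[C:6]1=[CH:8][CH2:1][C:5]2(CCCC2)[S:9][CH2:7]1`. This is the sulfur near inner substituent path: C1-C5 forms and C7-S9 forms. Sulfur ends up on C7, right next to C6, the carbon with the methoxy group.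

The other pairing is drawn as `CO[C:6]([CH:8]=[CH2:1])=[CH2:7].C1CC[C:5](=[S:9])C1>>CO[C:6]1=[CH:8][CH2:1][S:9][C:5]2(CCCC2)[CH2:7]1`. This is the sulfur far from inner substituent path: C7-C5 forms and C1-S9 forms. Sulfur ends up on C1, with C1 and C8 between it and C6.

The bonds already there change alike in both drawings: C1-C8 drops to a single bond, C6-C7 drops to a single bond, C8-C6 rises to a double bond, and C5-S9 drops to a single bond. Each product holds a new six-membered ring containing the sulfur and the double bond, and that ring shares one carbon with the old five-membered ring. The two products are isomers: the same atoms, with the sulfur placed differently.

That leaves plain questions for anyone weighing the two pairings. How far has each new bond come at the transition state? Do the two new bonds of a path keep pace? Which path has the lower barrier, and by how much? What separates the two transition states?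

The place to look is the transition state of each path, and the thing to read there is how much of its final bond order each new bond already has. As a yardstick, by bond order is meant the Wiberg bond order in the IAO basis, at B3LYP-D3(BJ)/def2-SVP.

Start with the path that puts sulfur on C7. C1-C5 has covered 37% of the way to its product bond order at the transition state of the sulfur near inner substituent path, and C7-S9 has covered 38% of the way to its product bond order. Set side by side, at the transition state of the sulfur near inner substituent path, C7-S9 and C1-C5 are about equally far along.

Now the same two readings with the pairing swapped: C5 goes to C7 and S9 goes to C1. C7-C5 has covered 35% of the way to its product bond order at the transition state of the sulfur far from inner substituent path, and C1-S9 has covered 27% of the way to its product bond order.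

Those are the bonds at the top of each path. What a chemist wants next is how high that top stands. For the energies from here on, unless the sentence names something else, read every energy as electronic energy at ωB97M-V/def2-TZVP on geometries from B3LYP-D3(BJ)/def2-SVP in the gas phase and every barrier as measured from the separated molecules. Between the two pairings, going from the sulfur near inner substituent path to the sulfur far from inner substituent path lowers the barrier in electronic energy above the separated molecules at ωB97M-V/def2-TZVP//B3LYP-D3(BJ)/def2-SVP in the gas phase by 1.1 kcal/mol, from 18.5 kcal/mol to 17.4 kcal/mol. On that gap, the sulfur far from inner substituent path is favoured over the sulfur near inner substituent path, of the paths computed.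

What sets the two transition states apart? Begin with the bond making done by the time the top is reached. The mean share of their change in bond order that the two forming bonds have made at the transition state of the sulfur far from inner substituent path, 31%, is smaller than that at the transition state of the sulfur near inner substituent path, 38%. Where on the way from starting molecules to product do the two structures stand? The transition state is early in both paths.

Then the balance between the two new bonds of a path, given as a synchronicity: the synchronicity at the transition state of the sulfur near inner substituent path, 0.99, is larger than that at the transition state of the sulfur far from inner substituent path, 0.86.

The products come next. How much energy does each ring closure give back? The reaction energy in electronic energy between the separate, relaxed molecules of the two sides at ωB97M-V/def2-TZVP//B3LYP-D3(BJ)/def2-SVP in the gas phase on the sulfur near inner substituent path, -38.5 kcal/mol, and that on the sulfur far from inner substituent path, -39.3 kcal/mol, are about the same.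

How does the gap look at the level used for the geometries? The barrier in electronic energy above the separated molecules at B3LYP-D3(BJ)/def2-SVP in the gas phase on the sulfur near inner substituent path, 11.5 kcal/mol, is higher than that on the sulfur far from inner substituent path, 10.4 kcal/mol.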